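`Fc1cc(F)cc([C:3](=[CH2:7])[N-:9][N+:2]#[C:5]c2ccccc2)c1>>Fc1cc(F)cc([C:3]2=[N:9][N:2]=[C:5](c3ccccc3)[CH2:7]2)c1`

`FC(F)[C:3](=[CH2:7])[N-:9][N+:2]#[C:5]c1ccccc1>>FC(F)[C:3]1=[N:9][N:2]=[C:5](c2ccccc2)[CH2:7]1`

The two reactions shown share their class: either one, taken from left to right as drawn, is a 1,5-electrocyclisation of an N-vinyl nitrile imine.

One group separates the two reactions: the 3,5-difluorophenyl member bears a 3,5-difluorophenyl ring on C3, and the difluoromethyl member bears a difluoromethyl group on that same atom. On the left-hand side of each reaction stands an open chain of five atoms: C7, C3, N9, N2 and C5. One end of the chain is a methylene carbon, C7, doubly bonded to C3. C3 is singly bonded to N9, which carries a formal negative charge; N9 is singly bonded to N2, which carries a formal positive charge; and N2 is triply bonded to C5, which bears a phenyl ring. On the right-hand side of each reaction stands a five-membered ring of those same five atoms, with no formal charge on any of them. The new bond, the same in both members, is C5-C7, which closes the ring and places the methylene carbon C7 between C3 and C5. N9-C3 rises to a double bond. C3-C7 drops to a single bond. C5-N2, triple on the left-hand side, is double on the right-hand side. Every pair of atoms bonded on the left-hand side remains bonded on the right-hand side. The changed group sits directly on C3 on each side: a chain atom on the left-hand side, a ring atom on the right-hand side, and in both cases an atom whose bonds to N9 and C7 change. C3 is bonded to C7, one end of the new bond.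

The four numbers rest on the structures optimised in the gas phase; which member has the lower, that is the more negative, reaction energy is said only for differences above 1.0 kcal/mol; right-hand side less left-hand side, taken between the reactant and the product, each at its lowest located minimum: that is either member's reaction energy; the four reaction energies are electronic energies, computed at B3LYP-D3(BJ)/def2-SVP.

For the reaction energy in the gas phase the calculation returns -41.4 kcal/mol for the 3,5-difluorophenyl member and -38.7 kcal/mol for the difluoromethyl member: a difference of 2.7 kcal/mol, and the 3,5-difluorophenyl member lies lower.

In a conductor-like polarizable continuum model of acetonitrile the 3,5-difluorophenyl member shows a reaction energy of -44.9 kcal/mol, the difluoromethyl member one of -41.7 kcal/mol; the difference comes to 3.2 kcal/mol, and the lower value belongs to the 3,5-difluorophenyl member.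

On paper, the difluoromethyl member's reaction forwards and the 3,5-difluorophenyl member's backwards add up to an exchange, whose energy is the difluoromethyl member's reaction energy less the 3,5-difluorophenyl member's.

Putting the conductor-like model of acetonitrile in place of the gas phase shifts the 3,5-difluorophenyl member's reaction energy by -3.5 kcal/mol and the difluoromethyl member's by -3.0 kcal/mol; that takes the difference from +2.7 kcal/mol to +3.2 kcal/mol: a change of 0.5 kcal/mol.

For this class the count runs over 86 pairs, which draw on 59 reactions: by size, reaction energies shift by 3.5 kcal/mol in the median and differences change by 0.5 kcal/mol; eight in ten differences change by no more than 1.0 kcal/mol; a lower member can be named in the gas phase in 54 pairs: in the conductor-like model of acetonitrile the same member is lower in 44, the other in none, and the call is too close in 10; this pair is one of the pairs counted for the class.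

For one more pair from the class, the difference in the gas phase is kept as the estimate in the conductor-like model of acetonitrile, with 1.0 kcal/mol either way covering eight cases out of ten; in 44 of the 54 ranked pairs the lower member stays the same; single reaction energies are shifted at least twice as much, 3.5 kcal/mol against 0.5 kcal/mol in the median; whether the continuum model is right in itself, these counts do not say.

In this pair the difference changes by 0.5 kcal/mol, within the rule's 1.0 kcal/mol; the 3,5-difluorophenyl member stays the lower member, in the gas phase and in the conductor-like model of acetonitrile.

How often such an estimate holds was counted on some computed cases of the class; for further cases it may hold less often.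

With the geometries unchanged, a better level, ωB97M-V/def2-TZVP, gives gas-phase reaction energies of -51.8 kcal/mol for the 3,5-difluorophenyl member and -50.5 kcal/mol for the difluoromethyl member.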